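`C/[C:1]([CH3:8])=[CH:6]/[CH:4]=[N:7]/c1cccc([N+](=O)[O-])c1>>C[C:1](=[CH2:8])/[CH:6]=[CH:4]\[NH:7]c1cccc([N+](=O)[O-])c1`

`C/[C:1]([CH3:8])=[CH:6]/[CH:4]=[N:7]/C1CC1>>C[C:1](=[CH2:8])/[CH:6]=[CH:4]\[NH:7]C1CC1`

Read from left to right, both reactions drawn here are of one class: each is a [1,5] sigmatropic shift of hydrogen from a methyl group, cis to the imine carbon and facing the lone pair of nitrogen, to the nitrogen of a 1-azadiene, giving a dienamine.

The two structures differ in a single place, the group on N7. The 3-nitrophenyl member carries there a benzene ring with a nitro group at the meta position of that ring. The cyclopropyl member carries a saturated three-membered carbon ring in that place. The rest is common to both reactants: a chain of N7, C4, C6 and C1, with C4-N7 drawn as a double bond, C6-C4 as a single bond and C1-C6 as a double bond. C1 stands at the end of this chain and bears two methyl groups, one of which is C8 with its hydrogen H8. In both reactions H8-C8 breaks and H8-N7 forms. In the same step C8-C1 rises to a double bond, C1-C6 drops to a single bond, C6-C4 rises to a double bond and C4-N7 drops to a single bond. The varied group stands directly on N7, an atom that gains a bond in the reaction. The atoms of the group itself take part in neither the bond that forms nor the bond that breaks. Each product is a dienamine with a methylene end at C8 and a nitrogen, N7, that bears H8 and the varied group; the other methyl group stays on C1.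

The energies at both levels rest on the geometries optimised at B3LYP-D3(BJ)/def2-SVP; every barrier below is an electronic energy in the gas phase; which barrier is the lower is said only for gaps over 1.0 kcal/mol; the two barriers have one kind of zero: the reactant at its lowest located minimum. At B3LYP-D3(BJ)/def2-SVP one finds a barrier of 25.6 kcal/mol for the 3-nitrophenyl member and of 28.6 kcal/mol for the cyclopropyl member: the two lie 3.0 kcal/mol apart, and the 3-nitrophenyl member has the lower barrier. The 3-nitrophenyl member comes to a barrier of 29.5 kcal/mol at ωB97M-V/def2-TZVP, the cyclopropyl member to one of 32.4 kcal/mol: the two lie 2.9 kcal/mol apart, and the 3-nitrophenyl member has the lower barrier. The 3-nitrophenyl member's barrier moves by +3.9 kcal/mol from B3LYP-D3(BJ)/def2-SVP to ωB97M-V/def2-TZVP, the cyclopropyl member's by +3.8 kcal/mol: the gap (the cyclopropyl member's barrier less the 3-nitrophenyl member's) goes from +3.0 kcal/mol to +2.9 kcal/mol and so moves by 0.1 kcal/mol. Taking the counted pairs of the class together, 59 pairs of 47 reactions, by size, the median move is 3.9 kcal/mol for a barrier and 0.3 kcal/mol for a gap, and eight gaps of ten move by 0.8 kcal/mol or less; among the 44 pairs with a called gap at B3LYP-D3(BJ)/def2-SVP the order is the same at ωB97M-V/def2-TZVP for 39, the other way round for none and too close to call for 5; this pair is one of those counted. With a further pair of the class in view, the gap at B3LYP-D3(BJ)/def2-SVP stands for the gap at ωB97M-V/def2-TZVP, give or take 0.8 kcal/mol in eight cases of ten; against a gap's 0.3 kcal/mol, a barrier's own median move is 3.9 kcal/mol: twice as much or more; how true either level is lies outside these numbers. The gap of this pair moves by 0.1 kcal/mol, which lies within the 0.8 kcal/mol of eight in ten; and the order stands: the lower barrier is the 3-nitrophenyl member's at B3LYP-D3(BJ)/def2-SVP and at ωB97M-V/def2-TZVP.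

How often such an estimate holds was counted on some computed cases of the class; for further cases it may hold less often.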